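`C[C:7]#[N+:3][O-:8].O=C/[CH:2]=[CH:9]/C(F)(F)F`

The reacting atoms close a ring of five at the transition state: C7, N3 and O8 of one partner, C2 and C9 of the other. The three-atom partner is `C[C:7]#[N+:3][O-:8]`, in which a methyl group sits on C7, C7 is drawn with a triple bond to a positively charged N3, and N3 carries the negatively charged O8. The two-atom partner is `O=C/[CH:2]=[CH:9]/C(F)(F)F`, an alkene whose C2 bears the formyl group and whose C9 bears the trifluoromethyl group, the two groups lying trans across the double bond. The product is `C[C:7]1=[N:3][O:8][C@H:2](C=O)[C@H:9]1C(F)(F)F`. Reading the two sides against each other gives the bonds that change. C7-C9 forms and O8-C2 forms, so the carbon end of the three-atom partner is joined to the alkene carbon with the trifluoromethyl group, and the oxygen end to the alkene carbon with the formyl group. C7-N3 drops to a double bond, and C9-C2 drops to a single bond. N3-O8 is drawn single on both sides. In the product both charges are gone, and the former alkene carbons have become two neighbouring stereocentres of the new heterocycle. At the transition state, the C=O of the formyl group lies s-cis to the reacting C9-C2 double bond.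

The drawn structures leave several things open. How long are the two new bonds at the start of the stretch in which the bonds change, and what has the energy reached there? Where on this stretch does the transition state lie, and how high is it? Does the path have an intermediate stop? At which place on the path does each new bond reach the midpoint of its change?

Two conventions come ahead of the numbers: bond orders are Wiberg bond orders in the IAO basis, and unless something else is named, an energy here is an electronic energy at B3LYP-D3(BJ)/def2-SVP in the gas phase, and a barrier is counted from the complex of the two partners. The place to look at the outset is the pair of gaps between the ends of the two partners, from C7 across to C9 and from O8 across to C2. In the calculation, 3% into the stretch of the path in which the bonds change, the electronic energy at B3LYP-D3(BJ)/def2-SVP in the gas phase stands at 6.1 kcal/mol above the complex of the two partners; C7-C9 is 2.58 Å long (bond order 0.07), O8-C2 is 2.55 Å long (0.06).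

The next thing to locate is the top of the profile. On this path the transition state lies at 34% of the stretch of the path in which the bonds change, and judged by how far the bond changes have come, the transition state is early. The height of that point is an 11.5 kcal/mol barrier in electronic energy above the complex of the two partners at B3LYP-D3(BJ)/def2-SVP in the gas phase. A single-point energy on the same geometry gives a 14.7 kcal/mol barrier in electronic energy above the complex of the two partners at ωB97M-V/def2-TZVP//B3LYP-D3(BJ)/def2-SVP in the gas phase. As for intermediate stops, the path has a single stage.

Beyond the top, the same two gaps are followed further, now with an eye on the bond orders. For the carbon-carbon contact, C7-C9 reaches half of its change at 45% of the stretch of the path in which the bonds change. For the oxygen-carbon contact, O8-C2 reaches half of its change at 60% of that stretch. One point of the path lies between these two marks, and the lengths and bond orders of both contacts can be read there side by side: 52% into the stretch of the path in which the bonds change, the electronic energy at B3LYP-D3(BJ)/def2-SVP in the gas phase stands at 7.1 kcal/mol above the complex of the two partners; C7-C9 is 1.93 Å long (bond order 0.60), O8-C2 is 2.16 Å long (0.39).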